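A: Start with the groups on the reacting atoms in `Fc1cc(F)cc([C@H:5]2[CH:8]=[CH:3][O:9]2)c1>>Fc1cc(F)cc(/[CH:5]=[CH:8]/[CH:3]=[O:9])c1`. C5 carries a difluorophenyl ring and one hydrogen, and both fluorines stand meta to the ring carbon bonded to C5.

B: And what stands next to C5?

A: C5 is bonded to O9 and to C8. C8 and C3 each bear one hydrogen, a double bond joins them, and C3 is bonded to O9 as well.

B: What ring does that make?

A: A four-membered ring of one oxygen and three carbons. C5 is the one stereocentre drawn in the reactant.

B: And on the other side of the arrow?

A: The product is an open chain: the difluorophenyl ring on C5, then C8, then C3, with O9 as the aldehyde oxygen on C3. The double bond between C5 and C8 is drawn trans, and C5 is a stereocentre no longer.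

B: Which bonds have to change to get from one structure to the other?

A: O9-C5 breaks, and it is the one bond that the drawing loses. Nothing forms between atoms that were apart in the reactant.

B: And the other three?

A: O9-C3 rises to a double bond. C8-C5 rises to a double bond. C3-C8 drops to a single bond.

B: Does anything happen at the hydrogens or on the aryl ring?

A: Each hydrogen stays on its own carbon, and the aryl ring and its two carbon-fluorine bonds are drawn the same on both sides of the arrow.

B: How high is the barrier to this ring opening?

A: Energies are electronic, at B3LYP-D3(BJ)/def2-SVP; the barrier is counted from the minimum at the reactant end of the path; each number in a solvent rests on single points at the gas-phase geometries and is set against the gas phase; 0.5 kcal/mol or less counts as about the same. For the opening of the ring, the calculation gives a barrier of 17.9 kcal/mol in the gas phase.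

B: The conductor-like model lowers the barrier by 1.4 kcal/mol in acetonitrile and lowers it by 0.7 kcal/mol in toluene.

A: SMD lowers the barrier by 1.0 kcal/mol in acetonitrile and lowers it by 0.5 kcal/mol in toluene: the second counts as about the same as in the gas phase.

B: Which of the two continuum models is used, the conductor-like one or SMD, moves the barrier by no more than 0.5 kcal/mol for either solvent.

A: Charges are IAO charges.

B: The labelled atoms are C5, C8, C3 and O9, the ring atoms of the drawn reactant: O9-C5 breaks, O9-C3 rises to a double bond, C8-C5 rises to a double bond and C3-C8 drops to a single bond.

A: Signs aside, the labelled atoms bear 0.16 e more charge at the transition state than at the reactant end of the path. Of every 100 steps computed alike whose labelled atoms bear over 0.10 e more charge, signs aside, at the transition state, acetonitrile in the conductor-like model lowers the barrier in 64, leaves it about the same in 20 and raises it in 16: this step is one of the 64 with the lower barrier; in SMD acetonitrile lowers this step's barrier.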